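Look at the bonds in `C1CC1[N+:5](=[CH2:1])[O-:9].C[C:3]#[C:2]c1cc(F)cc(F)c1>>C[C:3]1=[C:2](c2cc(F)cc(F)c2)[O:9][N:5](C2CC2)[CH2:1]1`: C1-C3 and O9-C2 are the two that have to be made. Nothing is drawn as cut outright, but the drawing changes elsewhere too. C1-N5 drops to a single bond, and C3-C2 goes from a triple bond to a double bond. The methyl group stays on C3, the difluorophenyl ring stays on C2, and the cyclopropyl group stays on N5. The new ring holds five atoms: O9, N5, C1, C3 and C2. As drawn, from left to right, this step is a 1,3-dipolar cycloaddition of a nitrone to an alkyne.

A synthetic chemist asks one plain thing of a result like this: how high is the climb to the saddle point, where the reacting atoms form a ring of five atoms? And when someone hands me a single barrier, which barrier is it? What kind of energy stands behind it, and how far does the figure move when the kind changes?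

For what comes next, energies are given in electronic energy at ωB97M-V/def2-TZVP//B3LYP-D3(BJ)/def2-SVP in the gas phase and a barrier is counted from the complex of the two partners, unless something else is named. On that footing the calculation gives the step a 20.1 kcal/mol barrier in electronic energy above the complex of the two partners at ωB97M-V/def2-TZVP//B3LYP-D3(BJ)/def2-SVP in the gas phase. That is the bare figure, and every other kind of energy starts from it. Each kind gives a correct figure for one and the same saddle point, so I write the kind beside the figure whenever I quote it.

Zero-point energy is next in line, and with it the step has a 20.4 kcal/mol barrier in electronic energy with zero-point energy above the complex of the two partners at ωB97M-V/def2-TZVP//B3LYP-D3(BJ)/def2-SVP in the gas phase. At B3LYP-D3(BJ)/def2-SVP in the gas phase, electronic energy with zero-point energy in place of electronic energy moves the barrier, counted from the complex of the two partners, by 0.3 kcal/mol: the two values count as about the same. Enthalpy comes after that, and the step shows a 19.4 kcal/mol barrier in enthalpy above the complex of the two partners at ωB97M-V/def2-TZVP//B3LYP-D3(BJ)/def2-SVP in the gas phase. At B3LYP-D3(BJ)/def2-SVP in the gas phase, enthalpy in place of electronic energy moves the barrier, counted from the complex of the two partners, by 0.7 kcal/mol: the two values count as about the same.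

The quantity that ties a step to its rate is the reversible work it costs to bring the starting minimum up to the saddle point at a set temperature and pressure. In the plain harmonic treatment the step carries a 23.2 kcal/mol barrier in free energy (harmonic, 1 atm) above the complex of the two partners at ωB97M-V/def2-TZVP//B3LYP-D3(BJ)/def2-SVP in the gas phase. At B3LYP-D3(BJ)/def2-SVP in the gas phase, free energy (harmonic, 1 atm) in place of electronic energy raises the barrier, counted from the complex of the two partners, by 3.1 kcal/mol. Treating the low modes after Grimme gives a 21.9 kcal/mol barrier in free energy (low modes after Grimme, 1 atm) above the complex of the two partners at ωB97M-V/def2-TZVP//B3LYP-D3(BJ)/def2-SVP in the gas phase. At B3LYP-D3(BJ)/def2-SVP in the gas phase, free energy (low modes after Grimme, 1 atm) in place of electronic energy raises the barrier, counted from the complex of the two partners, by 1.8 kcal/mol.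

The final switch is the standard state. With the harmonic treatment the step then carries a 23.2 kcal/mol barrier in free energy (harmonic, 1 M) above the complex of the two partners at ωB97M-V/def2-TZVP//B3LYP-D3(BJ)/def2-SVP in the gas phase. With the low modes after Grimme it carries a 21.9 kcal/mol barrier in free energy (low modes after Grimme, 1 M) above the complex of the two partners at ωB97M-V/def2-TZVP//B3LYP-D3(BJ)/def2-SVP in the gas phase.

Past the saddle point the step leads to the closed ring, with C1-C3 and O9-C2 in place. The path ends with a reaction energy of -36.6 kcal/mol in electronic energy between the minima at the two ends of the path at B3LYP-D3(BJ)/def2-SVP in the gas phase. The same path carries a reaction energy of -40.6 kcal/mol in electronic energy between the minima at the two ends of the path at ωB97M-V/def2-TZVP//B3LYP-D3(BJ)/def2-SVP in the gas phase.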